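Three bonds are at stake in `Fc1cc(F)cc([CH2:6][C:3](=[O:7])[N-:2][Cl:9])c1>>Fc1cc(F)cc([CH2:6][N:2]=[C:3]=[O:7])c1.[Cl-:9]`: C6-N2 forms, while C6-C3 and N2-Cl9 break. Read the two sides atom by atom. On the left, the methylene carbon C6 is bonded to the carbonyl carbon C3, and N2 carries the negative charge and the chlorine Cl9. On the right, C6 is bonded to N2, C3 is drawn with double bonds to N2 and O7, and Cl9 stands alone as an anion. The methylene group thus has to exchange a carbon partner for a nitrogen partner, and the difluorinated ring is drawn alike on both sides.

As drawn, from left to right, this step is a Hofmann rearrangement of an N-haloamide anion to an isocyanate and a halide ion.

What has to be known? How high is the saddle point on the way from left to right? From which point is that height counted? And does the figure stay the same when the same geometries are treated at other levels? A number answers none of these until its terms are clear. Before any number, then, the terms: barriers are counted from the reactant at its lowest located minimum; unless something else is named they are given in electronic energy, in a conductor-like polarizable continuum model of water, at ωB97M-V/def2-TZVP//B3LYP-D3(BJ)/ma-def2-SVP (with p functions on hydrogen); the geometries were optimised in that medium too.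

The calculation gives this saddle point a 22.5 kcal/mol barrier in electronic energy above the reactant at its lowest located minimum at ωB97M-V/def2-TZVP//B3LYP-D3(BJ)/ma-def2-SVP (with p functions on hydrogen) in a conductor-like polarizable continuum model of water.

A sceptic next asks where the zero stands. One reactant enters here, with no partner to separate from, yet the path has a minimum of its own at its reactant end. The saddle point also carries a 22.4 kcal/mol barrier in electronic energy above the minimum at the reactant end of the path at ωB97M-V/def2-TZVP//B3LYP-D3(BJ)/ma-def2-SVP (with p functions on hydrogen) in a conductor-like polarizable continuum model of water.

Then comes the level. The structures remain fixed, and only the method behind the energy is exchanged.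

The barrier in electronic energy above the reactant at its lowest located minimum in a conductor-like polarizable continuum model of water, always with the saddle point and the minima on both sides as optimised at B3LYP-D3(BJ)/ma-def2-SVP (with p functions on hydrogen), comes to 15.0 kcal/mol at B3LYP-D3(BJ)/ma-def2-SVP (with p functions on hydrogen), 16.2 kcal/mol at B3LYP-D3(BJ)/def2-TZVP, 21.5 kcal/mol at ωB97X-D/def2-TZVP and 22.5 kcal/mol at ωB97M-V/def2-TZVP.

One question remains: where does the step lead? Both ends of the path are minima, and the energy between them is available twice.

The path has a reaction energy in electronic energy between the minima at the two ends of the path at B3LYP-D3(BJ)/ma-def2-SVP (with p functions on hydrogen) in a conductor-like polarizable continuum model of water that comes to -42.0 kcal/mol.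

The step has a reaction energy in electronic energy between the minima at the two ends of the path at ωB97M-V/def2-TZVP//B3LYP-D3(BJ)/ma-def2-SVP (with p functions on hydrogen) in a conductor-like polarizable continuum model of water that comes to -34.6 kcal/mol.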